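Look at what sits around the sulfur in this reaction: `C[C:7]1=[CH:8][CH2:9][S:10](=O)(=O)[CH2:3][CH:6]=[C:1]1c1ccncc1>>C/[C:7]([CH:8]=[CH2:9])=[C:1](\c1ccncc1)[CH:6]=[CH2:3].O=[S:10]=O`. S10 carries two oxygens and two methylene carbons, C3 and C9. Next to C3 stands C6, which bears one hydrogen and is double-bonded to C1. C1 carries a pyridine ring, joined through the carbon opposite the ring nitrogen. On the other side, next to C9, stands C8, which also bears one hydrogen and is double-bonded to C7. C7 carries a methyl group. And what links the two halves? A single bond, C7-C1, and the ring of `C[C:7]1=[CH:8][CH2:9][S:10](=O)(=O)[CH2:3][CH:6]=[C:1]1c1ccncc1` has seven atoms: S10, C3, C6, C1, C7, C8 and C9.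

The step drawn here, read from left to right, is a cheletropic loss of sulfur dioxide from a 2,7-dihydrothiepine 1,1-dioxide to a hexa-1,3,5-triene whose middle double bond is cis along the chain.

In the triene that forms, the chain runs cis through the middle double bond, so the two other groups on that bond, one of them a methyl group, stand cis to each other; whether the bond is labelled E or Z depends only on the priority ranks of its groups.

Which bonds change, then? At the sulfur, C9-S10 breaks and C3-S10 breaks, and S10 leaves with its two oxygens as `O=S=O`. Now walk along the carbons that remain. C9-C8 rises to a double bond, and C6-C3 rises to a double bond. C8-C7 drops to a single bond, and C1-C6 drops to a single bond. C7-C1 rises to a double bond. What do you have at the end? The seven-membered ring is gone, and `[CH2:9]=[CH:8]/[C:7](C)=[C:1](\[CH:6]=[CH2:3])c1ccncc1` is an open chain of six carbons, with C3 and C9 as its methylene ends, each bonded to one carbon and two hydrogens.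

Electronic energies in the gas phase, barriers from the reactant at its lowest located minimum; both levels on geometries from B3LYP-D3(BJ)/def2-SVP.

At B3LYP-D3(BJ)/def2-SVP this step's barrier is 23.3 kcal/mol, at B3LYP-D3(BJ)/def2-TZVP 28.1 kcal/mol: a move by +4.8 kcal/mol.

Its class, 109 steps computed alike, has a median of +4.9 kcal/mol for that change, with eight of ten from +4.3 kcal/mol to +5.3 kcal/mol: this step lies inside that span.

What carries over to a next step computed alike is the barrier at B3LYP-D3(BJ)/def2-SVP plus the class's median, with an allowance of 0.6 kcal/mol, as an estimate of the barrier at B3LYP-D3(BJ)/def2-TZVP: of the steps counted, eight of ten or more bear that out.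

4.8 kcal/mol is this step's miss with nothing added, 0.1 kcal/mol its miss with the median added (23.3 kcal/mol gives 28.2 kcal/mol, against 28.1 kcal/mol at B3LYP-D3(BJ)/def2-TZVP); the second is within the allowance.

The 109 steps counted include this step. B3LYP-D3(BJ)/def2-TZVP puts this step's barrier too low: on the same geometries ωB97M-V/def2-TZVP gives 40.1 kcal/mol.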